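`C[C-:6]=[N+:5]=[O:8].C[C-:2]=[N+:1]=[O:3]`

Before any number is worth hearing, it has to be clear which atoms are involved. The ring in which the bonds change has six members: C6, N5, O8, C2, N1 and O3. Three of them, C6, N5 and O8, come from one molecule of `C[C-]=[N+]=O`, and the other three, C2, N1 and O3, come from a second molecule of the same compound. With labels the whole reaction is `C[C-:6]=[N+:5]=[O:8].C[C-:2]=[N+:1]=[O:3]>>C[C:6]1=[N:5][O:8][C:2](C)=[N:1][O:3]1`.

What can be read off the drawing alone? Each partner carries a methyl group on its carbon, a formal negative charge on that carbon and a formal positive charge on the nitrogen next to it. The carbon of each partner meets the oxygen of the other. C6-O3 forms, and C2-O8 forms. The product `C[C:6]1=[N:5][O:8][C:2](C)=[N:1][O:3]1` is a ring of six atoms with no formal charges left. In it each oxygen is joined by a single bond to its nitrogen, where the reactants were drawn with a double bond: O3-N1 drops to a single bond, and O8-N5 drops to a single bond.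

That leaves three things the drawing cannot tell. Do the two new bonds close as a pair, or does one of them go while the other waits? Where along the path does the energy reach its top? And how high is that top?

To ask how far a bond has come, a yardstick is needed: the bond orders are of Wiberg's kind, in the IAO basis. To ask what a geometry costs, a convention is needed too: energies are given in electronic energy at B3LYP-D3(BJ)/def2-SVP in the gas phase, unless something else is named, and a barrier is counted from the complex of the two partners.

Start at the reactant end and look at the two gaps between carbon and oxygen. The calculation finds that at 3% of the stretch of the path in which the bonds change the electronic energy at B3LYP-D3(BJ)/def2-SVP in the gas phase is 28.3 kcal/mol above the complex of the two partners, with C6-O3 at 2.21 Å (bond order 0.06), C2-O8 at 2.21 Å (0.06).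

The two partners are the same molecule, but that alone does not say how the path treats the two contacts. What does it do with them? In the calculation, along the path C6-O3 and C2-O8 change together. Is there any pause on the way? Along the path the bonds change in one stage.

Next comes the location of the top. Computed along the same stretch, the transition state comes at 28% of the stretch of the path in which the bonds change. What do the two contacts look like there, and what does the geometry cost? There, at 28% of the stretch of the path in which the bonds change the electronic energy at B3LYP-D3(BJ)/def2-SVP in the gas phase is 41.1 kcal/mol above the complex of the two partners, with C6-O3 at 2.00 Å (bond order 0.28), C2-O8 at 2.00 Å (0.28).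

A sceptic will want the height named as a barrier, and will ask whether one method is to be trusted with it. The path's own top corresponds to a barrier of 41.1 kcal/mol in electronic energy above the complex of the two partners at B3LYP-D3(BJ)/def2-SVP in the gas phase. A second method, applied to the same geometries, yields a barrier of 37.2 kcal/mol in electronic energy above the complex of the two partners at ωB97M-V/def2-TZVP//B3LYP-D3(BJ)/def2-SVP in the gas phase.

What remains is the product end. The things to look at are again the two bonds between carbon and oxygen, and where the energy stands relative to the start. Close to the end of the path, at 98% of the stretch of the path in which the bonds change the electronic energy at B3LYP-D3(BJ)/def2-SVP in the gas phase is 30.0 kcal/mol below the complex of the two partners, with C6-O3 at 1.42 Å (bond order 1.00), C2-O8 at 1.42 Å (1.00).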